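`C[S@:7]([CH2:8][CH:3]=[CH2:6])=[N:5]S(=O)(=O)c1ccncc1`

Before trusting any number, look at what is drawn. S7 carries a methyl group, an allyl chain bonded through C8, and a double bond to N5. N5 carries a sulfonyl group, and that group bears a pyridine ring. C6 is the bare far end of the allyl chain. The reaction as drawn is `C[S@:7]([CH2:8][CH:3]=[CH2:6])=[N:5]S(=O)(=O)c1ccncc1>>C[S:7][N:5](S(=O)(=O)c1ccncc1)[CH2:6][CH:3]=[CH2:8]`.

As drawn, from left to right, this step is a [2,3] rearrangement of an allyl sulfilimine to an N-allyl sulfenamide.

Comparing the two sides, C6-N5 forms and C8-S7 breaks, while C3-C8 rises to a double bond and C6-C3 drops to a single bond. What should one expect before any energy is known? The forecaster pictured a concerted shift with no intermediate. It reasoned that the polarized sulfur-nitrogen double bond would be weak and that nitrogen would attack the allyl end readily. It argued that the sulfonyl group would lower the nucleophilicity of nitrogen and stabilize the reactant. That should raise the barrier relative to an unsubstituted case. For the overall step, the forecaster reasoned that a polarized sulfur-nitrogen double bond and a sulfur-carbon bond would give way to a sulfur-nitrogen single bond and a strong carbon-nitrogen bond. It expected the step to be exothermic.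

A number means little until its terms are fixed. Here the level is ωB97M-V/def2-TZVP//B3LYP-D3(BJ)/def2-SVP in the gas phase, energies are told in electronic energy and a barrier is measured from the reactant at its lowest located minimum, save where something else is named.

How high, then, is the climb? The calculation gives a 22.5 kcal/mol barrier at ωB97M-V/def2-TZVP//B3LYP-D3(BJ)/def2-SVP in the gas phase, in electronic energy, above the reactant at its lowest located minimum. The blind forecast of 22.0 kcal/mol for the barrier in electronic energy above the reactant at its lowest located minimum at ωB97M-V/def2-TZVP//B3LYP-D3(BJ)/def2-SVP in the gas phase proved 0.5 kcal/mol too low, which counts as a hit.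

But counted from where? The minimum at the end of the path offers a second starting point, and from there the count comes to a 19.8 kcal/mol barrier at ωB97M-V/def2-TZVP//B3LYP-D3(BJ)/def2-SVP in the gas phase, in electronic energy, above the minimum at the reactant end of the path.

Does the height depend on the method? Level after level on the same structures (the saddle point and the minima on both sides, from B3LYP-D3(BJ)/def2-SVP), the barrier in electronic energy above the reactant at its lowest located minimum in the gas phase reads 11.5 kcal/mol at B3LYP-D3(BJ)/def2-SVP, 17.1 kcal/mol at M06-2X/6-311+G(d,p), 19.6 kcal/mol at PBE0-D3(BJ)/def2-TZVP, 22.6 kcal/mol at ωB97X-D/def2-TZVP and 22.5 kcal/mol at ωB97M-V/def2-TZVP.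

How far does each method move the number away from the level of the geometry? Set against B3LYP-D3(BJ)/def2-SVP, M06-2X/6-311+G(d,p)//B3LYP-D3(BJ)/def2-SVP raises the barrier, counted from the reactant at its lowest located minimum, by 5.6 kcal/mol; both barriers are in electronic energy in the gas phase. Next, set against B3LYP-D3(BJ)/def2-SVP, PBE0-D3(BJ)/def2-TZVP//B3LYP-D3(BJ)/def2-SVP raises the barrier, counted from the reactant at its lowest located minimum, by 8.1 kcal/mol; both barriers are in electronic energy in the gas phase. Finally, set against B3LYP-D3(BJ)/def2-SVP, ωB97X-D/def2-TZVP//B3LYP-D3(BJ)/def2-SVP raises the barrier, counted from the reactant at its lowest located minimum, by 11.1 kcal/mol; both barriers are in electronic energy in the gas phase.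

Does a surrounding medium matter? Going from the gas phase to a conductor-like polarizable continuum model of acetonitrile at B3LYP-D3(BJ)/def2-SVP, in electronic energy, raises the barrier, counted from the reactant at its lowest located minimum, by 3.9 kcal/mol, while going from the gas phase to the SMD (solvation model based on density) continuum model of acetonitrile at B3LYP-D3(BJ)/def2-SVP, in electronic energy, raises the barrier, counted from the reactant at its lowest located minimum, by 3.2 kcal/mol. A second solvent completes the check: going from the gas phase to a conductor-like polarizable continuum model of toluene at B3LYP-D3(BJ)/def2-SVP, in electronic energy, raises the barrier, counted from the reactant at its lowest located minimum, by 2.0 kcal/mol, and going from the gas phase to the SMD (solvation model based on density) continuum model of toluene at B3LYP-D3(BJ)/def2-SVP, in electronic energy, raises the barrier, counted from the reactant at its lowest located minimum, by 1.2 kcal/mol.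

Where does the step lead? It ends with a -19.9 kcal/mol reaction energy at ωB97M-V/def2-TZVP//B3LYP-D3(BJ)/def2-SVP in the gas phase, in electronic energy, between the minima at the two ends of the path. It also shows a -17.8 kcal/mol reaction energy at ωB97M-V/def2-TZVP//B3LYP-D3(BJ)/def2-SVP in the gas phase, in electronic energy, between the reactant and the product, each at its lowest located minimum. The geometry's calculation adds a -28.7 kcal/mol reaction energy at B3LYP-D3(BJ)/def2-SVP in the gas phase, in electronic energy, between the minima at the two ends of the path. The blind forecast of -22.0 kcal/mol for the reaction energy in electronic energy between the reactant and the product, each at its lowest located minimum at ωB97M-V/def2-TZVP//B3LYP-D3(BJ)/def2-SVP in the gas phase proved 4.2 kcal/mol too low.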